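`[H]/N=[C:7](/C)[NH:8][C:4](C)(N(C)C)[CH3:5]`

The ring of reacting atoms at the saddle point has four members, C4, N8, C7 and C5, and the step that runs through it is `[H]/N=[C:7](/C)[NH:8][C:4](C)(N(C)C)[CH3:5]>>C[C:7](=N)[CH3:5].[H]/[N:8]=[C:4](/C)N(C)C`. Sorted by what happens to the bonds, this step stands with steps that start from one molecule, from two public data sets, recomputed at one level, in which likewise a carbon-carbon bond forms, a carbon-carbon bond breaks, a carbon-nitrogen bond breaks and a carbon-nitrogen single bond becomes a double bond. In the steps of one class the same bonds change and the same ones share an atom; the members have at most 10 non-hydrogen atoms.

The reactant is one open-chain molecule with ten non-hydrogen atoms, and no atom in it or in the products carries a formal charge. Two of its carbons, C7 and C4, each carry two nitrogen atoms, and N8 is the nitrogen they share. C7 is an amidine carbon: it has a methyl group, a double bond to an imine nitrogen with one hydrogen on it, and a single bond to N8. N8 bears one hydrogen and links C7 to C4. C4 has no hydrogen: its four neighbours are N8, a dimethylamino group, an unlabelled methyl group and the methyl carbon C5.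

Four bonds change in this one step. C5-C7 forms, C4-C5 breaks, N8-C7 breaks, and C4-N8 rises to a double bond. C5 is bonded to C4 in the reactant and to C7 in a product, and the one molecule becomes two. One product is the imine of acetone, in which C7 now bears two methyl groups and the imine nitrogen. The other is an amidine, in which C4 now bears one methyl group, the dimethylamino group and a double bond to N8.

The two barriers told here count from the minimum at the reactant end of the path; in this class one molecule passes through the saddle point; all at B3LYP-D3(BJ)/def2-SVP, geometries and harmonic frequencies too, as an ideal gas at 298.15 K and 1 atm. Three terms lead from the electronic barrier to the free energy of activation: zero-point energy, thermal enthalpy, and minus the temperature times the entropy, each as a change. This step's barrier: 83.6 kcal/mol in electronic energy, 78.8 kcal/mol in free energy; the correction is -4.8 kcal/mol. By itself the entropy term is -1.2 kcal/mol: on one molecule's way to the saddle point, translation and nearly all rotation stay as they were. Among 151 steps of this class the correction runs from -4.1 kcal/mol to -1.5 kcal/mol in four cases of five, with -3.0 kcal/mol as its median; the step told here lies under that range. With 3.0 kcal/mol taken off, the electronic barrier met the barrier in free energy within 1.5 kcal/mol in at least four of five counted steps; the same serves for a further step of the class. Applied here the rule yields 80.6 kcal/mol, the calculation 78.8 kcal/mol; that leaves 1.8 kcal/mol, which is outside the margin.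

How often such an estimate holds was counted on some computed cases of the class; for further cases it may hold less often.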